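Student: The same two molecules can join in two orientations here; which bonds does each orientation make, and how high is each barrier?

Tutor: Start with what is drawn. The first partner is `C[C:8](C)=[N+:3]=[N-:2]`. Its carbon C8 carries two methyl groups and is joined to N3, which bears a formal positive charge; N3 is joined to the terminal N2, which bears a formal negative charge. The second partner is `C/[CH:9]=[CH:7]/[N+](=O)[O-]`. Its double bond runs between C9 and C7; C9 carries a methyl group and C7 carries the nitro group.

The ends of the first partner are C8 and N2, and the ends of the second are C7 and C9. That is the fork. On the nitro-bearing carbon at carbon path, C8-C7 forms and N2-C9 forms, giving `C[C@@H:9]1[N:2]=[N:3][C:8](C)(C)[C@H:7]1[N+](=O)[O-]`. On the nitro-bearing carbon at nitrogen path, C8-C9 forms and N2-C7 forms, giving `C[C@H:9]1[C@H:7]([N+](=O)[O-])[N:2]=[N:3][C:8]1(C)C`. Either way two bonds form and the product holds a ring of five atoms, in which C8-N3 drops to a single bond. The bond between C7 and C9 drops to a single bond as well.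

A forecaster who saw only the structures reasoned from polarity. The forecaster thought that C8 would be the nucleophilic end of its molecule, helped by its two methyl groups. It reasoned that the nitro group should make C9 the electrophilic end of the double bond. The forecaster argued that C8 should therefore bond to C9, and that negative charge gathering on C7 would be spread into the nitro group. The forecaster judged that the reversed pairing would give up this help. It thought that the closeness of the methyl groups on C8 and C9 could trim the preference. The forecaster expected that the nitro-bearing carbon at nitrogen path would have the lower barrier.

A word on the convention: barriers are counted from the separated molecules; unless something else is named they are given in electronic energy, in the gas phase, at ωB97M-V/def2-TZVP//B3LYP-D3(BJ)/def2-SVP. On the two barriers, the blind forecast that the nitro-bearing carbon at nitrogen path would have the lower barrier does not hold: the barrier in electronic energy above the separated molecules at ωB97M-V/def2-TZVP//B3LYP-D3(BJ)/def2-SVP in the gas phase on the nitro-bearing carbon at carbon path, 5.2 kcal/mol, and that on the nitro-bearing carbon at nitrogen path, 6.0 kcal/mol, are about the same.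

Set side by side, the barrier in electronic energy above the separated molecules at ωB97M-V/def2-TZVP//B3LYP-D3(BJ)/def2-SVP in the gas phase of the nitro-bearing carbon at nitrogen path and that of the nitro-bearing carbon at carbon path lie 0.8 kcal/mol apart, which counts as about the same. In the calculation, the nitro-bearing carbon at carbon path and the nitro-bearing carbon at nitrogen path lie too close to name a winner.

What, then, sets the two transition states apart? In each, the reacting atoms form a ring of five atoms. For what follows, charges are IAO charges and bond orders are Wiberg bond orders in the IAO basis, at B3LYP-D3(BJ)/def2-SVP. As to position along the path, the transition state is early in both paths. For the forming bonds, the mean share of their change in bond order that the two forming bonds have made at the transition state of the nitro-bearing carbon at carbon path, 34%, and that at the transition state of the nitro-bearing carbon at nitrogen path, 31%, are about the same. How evenly the bonds change is a separate question, and there the synchronicity at the transition state of the nitro-bearing carbon at nitrogen path, 0.71, is smaller than that at the transition state of the nitro-bearing carbon at carbon path, 0.87. Within the second path, at the transition state of the nitro-bearing carbon at nitrogen path, C8-C9 is further along than N2-C7.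

Now the charges on the two ends of the first partner. For the carbon end, the charge on C8 at the transition state of the nitro-bearing carbon at carbon path, 0.07 e, is more positive than that at the transition state of the nitro-bearing carbon at nitrogen path, 0.04 e. For the nitrogen end, the charge on N2 at the transition state of the nitro-bearing carbon at carbon path, -0.10 e, is more negative than that at the transition state of the nitro-bearing carbon at nitrogen path, -0.06 e.

The products differ too: the reaction energy in electronic energy between the separate, relaxed molecules of the two sides at ωB97M-V/def2-TZVP//B3LYP-D3(BJ)/def2-SVP in the gas phase on the nitro-bearing carbon at nitrogen path, -38.7 kcal/mol, is higher than that on the nitro-bearing carbon at carbon path, -43.0 kcal/mol.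

Finally, look at the level at which the geometries themselves were optimised, where the barrier in electronic energy above the separated molecules at B3LYP-D3(BJ)/def2-SVP in the gas phase on the nitro-bearing carbon at carbon path, 1.5 kcal/mol, is lower than that on the nitro-bearing carbon at nitrogen path, 2.6 kcal/mol.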